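Two bonds have to be made in `[CH:1]#[N+:6][CH2-:9].C[N:4]=[CH2:2]>>C[N:4]1[CH2:9][N:6]=[CH:1][CH2:2]1`: C1-C2 and C9-N4. As for breaking, the drawing has none outright: C2-N4 drops to a single bond.

I like to lay the two molecules side by side and read them slowly, the way I would read any scheme. One is `[CH:1]#[N+:6][CH2-:9]`, a chain of three heavy atoms. C1 stands at one end and carries one hydrogen, N6 sits in the middle with a formal plus charge, and C9 is a methylene carbon at the other end with a formal minus charge. C1 and N6 share a triple bond as drawn. The other molecule is `C[N:4]=[CH2:2]`, where C2 is a methylene carbon double-bonded to N4, and N4 carries a methyl group.

Now pair up the ends. C1 has to reach C2, and C9 has to reach N4, so both ends of the chain get tied to the two atoms of that double bond. The product as drawn is `C[N:4]1[CH2:2][CH:1]=[N:6][CH2:9]1`, a five-membered ring. Going round it from N4, one meets C9, N6, C1 and C2, and then N4 again. N4 keeps its methyl group, and the one double bond left in the ring lies between N6 and C1. As drawn, from left to right, this step is a 1,3-dipolar cycloaddition of a nitrile ylide to an imine.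

The new bonds in the ring are C1-C2 and C9-N4. Barriers are counted from the complex of the two partners; unless something else is named they are given in electronic energy, in the gas phase, at B3LYP-D3(BJ)/def2-SVP. The bond orders are of Wiberg's kind, in the IAO basis.

The pairs to watch are C1 with C2 and C9 with N4. In the calculation, 26% into the stretch of the path in which the bonds change, the electronic energy at B3LYP-D3(BJ)/def2-SVP in the gas phase stands at 7.8 kcal/mol above the complex of the two partners; C1-C2 is 2.46 Å long (bond order 0.18), C9-N4 is 2.45 Å long (0.14).

Where does the transition state lie? The transition state comes at 38% of the stretch of the path in which the bonds change. Judged by how far the bond changes have come, the transition state is early.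

How high is that point? The calculation assigns the step a barrier in electronic energy above the complex of the two partners at B3LYP-D3(BJ)/def2-SVP in the gas phase that comes to 8.9 kcal/mol. Beside it stands a barrier in electronic energy above the complex of the two partners at ωB97M-V/def2-TZVP//B3LYP-D3(BJ)/def2-SVP in the gas phase that comes to 9.6 kcal/mol.

The path runs in one stage.

Back to the pairs C1 with C2 and C9 with N4, which are the atoms that matter to anyone drawing this ring. Here, 99% into the stretch of the path in which the bonds change, the electronic energy at B3LYP-D3(BJ)/def2-SVP in the gas phase stands at 49.1 kcal/mol below the complex of the two partners; C1-C2 is 1.60 Å long (bond order 0.96), C9-N4 is 1.63 Å long (0.93). At 99% of that stretch the path is not yet at its end: the energy there lies 8.7 kcal/mol above the minimum at the product end of the path. The step as a whole carries a -57.8 kcal/mol reaction energy in electronic energy between the minima at the two ends of the path at B3LYP-D3(BJ)/def2-SVP in the gas phase.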